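Question: for the step `[CH:9]#[N+:4][CH2-:2].CC(=O)O[CH:6]=[CH2:8]>>CC(=O)O[C@@H:6]1[CH2:2][N:4]=[CH:9][CH2:8]1`, how high is the barrier, and how far does the number differ from one level of theory to another on the same optimised structures?

Two bonds have to be made, C9-C8 and C2-C6, and no bond breaks as drawn. In `[CH:9]#[N+:4][CH2-:2]`, N4 stands between C9 and C2; N4 carries the formal positive charge and C2 the formal negative one. In `[CH2:8]=[CH:6]OC(C)=O`, C6 bears the ester oxygen and C8 is the methylene end. C8-C6 is the double bond of that molecule, and it drops to a single bond, while the C9-N4 triple bond of the other molecule drops to a double bond. Each end of the one molecule meets one end of the other, so a five-membered ring closes, made of C2, N4, C9, C8 and C6. In `CC(=O)O[C@H:6]1[CH2:8][CH:9]=[N:4][CH2:2]1`, C6 is bonded to C2, to C8 and to the ester oxygen, and C8 is bonded to C6 and C9.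

As drawn, from left to right, this step is a 1,3-dipolar cycloaddition of a nitrile ylide to an alkene.

The saddle point and the minima on both sides were optimised at B3LYP-D3(BJ)/def2-SVP, and every other level in this answer is a single point on those structures. Two questions are open. How high does the saddle point stand above the separated molecules at each level? And by how much does each single point differ from the level of the optimisation?

Begin where the structures were found. Here the level is B3LYP-D3(BJ)/def2-SVP in the gas phase, energies are told in electronic energy and a barrier is measured from the separated molecules, save where something else is named. The saddle point carries a 4.8 kcal/mol barrier above the separated molecules, in electronic energy at B3LYP-D3(BJ)/def2-SVP in the gas phase. Between the two sides the calculation finds a reaction energy of -71.0 kcal/mol between the separate, relaxed molecules of the two sides, in electronic energy at B3LYP-D3(BJ)/def2-SVP in the gas phase.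

Now the single points, one level at a time, with every atom left where the optimisation put it. The series opens with a 9.2 kcal/mol barrier above the separated molecules, in electronic energy at B3LYP/6-31G(d)//B3LYP-D3(BJ)/def2-SVP in the gas phase. For the two sides, the same single point gives a reaction energy of -69.8 kcal/mol between the separate, relaxed molecules of the two sides, in electronic energy at B3LYP/6-31G(d)//B3LYP-D3(BJ)/def2-SVP in the gas phase. What is the shift? Set against B3LYP-D3(BJ)/def2-SVP, B3LYP/6-31G(d)//B3LYP-D3(BJ)/def2-SVP raises the barrier, counted from the separated molecules, by 4.4 kcal/mol; both barriers are in electronic energy in the gas phase.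

What does the next level make of this saddle point? The answer is a 3.8 kcal/mol barrier above the separated molecules, in electronic energy at PBE0-D3(BJ)/def2-SVP//B3LYP-D3(BJ)/def2-SVP in the gas phase. Its value for the two sides is a reaction energy of -80.9 kcal/mol between the separate, relaxed molecules of the two sides, in electronic energy at PBE0-D3(BJ)/def2-SVP//B3LYP-D3(BJ)/def2-SVP in the gas phase.

Two levels remain. The saddle point now carries a 7.3 kcal/mol barrier above the separated molecules, in electronic energy at M06-2X/def2-TZVP//B3LYP-D3(BJ)/def2-SVP in the gas phase. The two sides come out with a reaction energy of -74.5 kcal/mol between the separate, relaxed molecules of the two sides, in electronic energy at M06-2X/def2-TZVP//B3LYP-D3(BJ)/def2-SVP in the gas phase. And the shift for this single point? Set against B3LYP-D3(BJ)/def2-SVP, M06-2X/def2-TZVP//B3LYP-D3(BJ)/def2-SVP raises the barrier, counted from the separated molecules, by 2.5 kcal/mol; both barriers are in electronic energy in the gas phase.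

The last single point gives a 7.4 kcal/mol barrier above the separated molecules, in electronic energy at ωB97M-V/def2-TZVP//B3LYP-D3(BJ)/def2-SVP in the gas phase. For the two sides it gives a reaction energy of -78.0 kcal/mol between the separate, relaxed molecules of the two sides, in electronic energy at ωB97M-V/def2-TZVP//B3LYP-D3(BJ)/def2-SVP in the gas phase. Set against B3LYP-D3(BJ)/def2-SVP, ωB97M-V/def2-TZVP//B3LYP-D3(BJ)/def2-SVP raises the barrier, counted from the separated molecules, by 2.6 kcal/mol; both barriers are in electronic energy in the gas phase.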